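`C/[CH:4]=[CH:6]/O[C:8](=O)[NH2:5]`

Look at the ring in which the bonds change: at the saddle point the reacting atoms C4, C6, C8 and N5 form a ring of four atoms. Keep that ring in your head while we walk through the step, `C/[CH:4]=[CH:6]/O[C:8](=O)[NH2:5]>>C[CH:4]([CH:6]1O[C:8]1=O)[NH2:5]`.

What do you have at the start? In `C/[CH:4]=[CH:6]/O[C:8](=O)[NH2:5]` the alkene carbon C6 carries an oxygen, and that oxygen carries the carbonyl carbon C8, which holds the amino nitrogen N5. C4 is the other alkene carbon and bears the methyl group. What must happen to reach `C[CH:4]([CH:6]1O[C:8]1=O)[NH2:5]`? C8-N5 breaks. N5-C4 forms, so the amino group ends up on the carbon with the methyl group. C8-C6 forms, and now C6, the oxygen and C8 are joined in a ring of three atoms as drawn. C6-C4 drops to a single bond. You see that two bonds form and one breaks in the same step.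

The saddle point and the minima on both sides of it were optimised at B3LYP-D3(BJ)/def2-SVP; the other two levels are single points on those geometries. Now the questions. How high is the barrier for this exchange? And how much does the number depend on the level that you name with it?

A convention comes before any energy: energies are given in electronic energy at B3LYP-D3(BJ)/def2-SVP in the gas phase, unless something else is named, and a barrier is counted from the minimum at the reactant end of the path.

Take the shifts one level after the other, starting from the level of the geometries. For M06-2X the comparison runs like this: set against B3LYP-D3(BJ)/def2-SVP, M06-2X/def2-TZVP//B3LYP-D3(BJ)/def2-SVP moves the barrier, counted from the minimum at the reactant end of the path, by 0.4 kcal/mol, which counts as about the same, both in electronic energy in the gas phase. And the third level? Set against B3LYP-D3(BJ)/def2-SVP, ωB97M-V/def2-TZVP//B3LYP-D3(BJ)/def2-SVP lowers the barrier, counted from the minimum at the reactant end of the path, by 1.1 kcal/mol, both in electronic energy in the gas phase.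

Now you are ready for the barriers themselves, in the same order of levels: with the saddle point and the minima on both sides kept as optimised at B3LYP-D3(BJ)/def2-SVP, the barrier in electronic energy above the minimum at the reactant end of the path in the gas phase comes to 85.9 kcal/mol at B3LYP-D3(BJ)/def2-SVP, 86.3 kcal/mol at M06-2X/def2-TZVP and 84.9 kcal/mol at ωB97M-V/def2-TZVP.

What about the energy between the two ends of the path? Here too you get one number per level. At the level of the geometries the calculation finds a reaction energy of 36.2 kcal/mol in electronic energy between the minima at the two ends of the path at B3LYP-D3(BJ)/def2-SVP in the gas phase. The first single point yields a reaction energy of 33.7 kcal/mol in electronic energy between the minima at the two ends of the path at M06-2X/def2-TZVP//B3LYP-D3(BJ)/def2-SVP in the gas phase. The second single point comes out with a reaction energy of 32.3 kcal/mol in electronic energy between the minima at the two ends of the path at ωB97M-V/def2-TZVP//B3LYP-D3(BJ)/def2-SVP in the gas phase.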